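Student: When somebody quotes a barrier for this alkyl shift, how far does the number depend on the level named with it?

Tutor: Let us begin with the molecule, `C/[C:7](=[N:5]/[C:9](O)=[CH2:8])[CH2:3]C`. C7 is an imine carbon. It carries a methyl group and, through C3, an ethyl group, and it is double-bonded to N5. On the other side N5 is bonded to C9, which bears a hydroxyl group and a terminal methylene, C8. The ethyl group and the methylene end thus stand at the two ends of the chain C3, C7, N5, C9, C8.

Now the product, `C[C-:7]=[N+:5]=[C:9](O)[CH2:8][CH2:3]C`. C3-C7 breaks, and C3-C8 forms in the same step, so the ethyl group leaves the imine carbon and ends on the former methylene. C9-C8 drops to a single bond and C9-N5 rises to a double bond. As drawn, C7 keeps only its methyl group and N5, with a formal negative charge, and N5 has a formal positive charge between two double bonds.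

How high is the saddle point for such a shift, and what does the product cost? For the energies one convention comes first: what follows is electronic energy at B3LYP-D3(BJ)/def2-SVP in the gas phase wherever nothing else is named, with each barrier counted from the minimum at the reactant end of the path. The saddle point and both minima were optimised at that level, where the step has a barrier of 86.0 kcal/mol in electronic energy above the minimum at the reactant end of the path at B3LYP-D3(BJ)/def2-SVP in the gas phase. For the product end the same level has a reaction energy of 28.1 kcal/mol in electronic energy between the minima at the two ends of the path at B3LYP-D3(BJ)/def2-SVP in the gas phase.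

What do the other levels give when the structures are kept? Take away the dispersion term and keep the basis set: the result is a barrier of 86.5 kcal/mol in electronic energy above the minimum at the reactant end of the path at B3LYP/def2-SVP//B3LYP-D3(BJ)/def2-SVP in the gas phase. Against the geometry's own level, in electronic energy in the gas phase, the change from B3LYP-D3(BJ)/def2-SVP to B3LYP/def2-SVP//B3LYP-D3(BJ)/def2-SVP moves the barrier, counted from the minimum at the reactant end of the path, by 0.6 kcal/mol, which counts as about the same. The two ends of the path are then separated by a reaction energy of 26.8 kcal/mol in electronic energy between the minima at the two ends of the path at B3LYP/def2-SVP//B3LYP-D3(BJ)/def2-SVP in the gas phase.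

Next come the two levels with the other basis set. One of them yields a barrier of 92.0 kcal/mol in electronic energy above the minimum at the reactant end of the path at M06-2X/def2-TZVP//B3LYP-D3(BJ)/def2-SVP in the gas phase, along with a reaction energy of 30.8 kcal/mol in electronic energy between the minima at the two ends of the path at M06-2X/def2-TZVP//B3LYP-D3(BJ)/def2-SVP in the gas phase. As for the shift, in electronic energy in the gas phase, the change from B3LYP-D3(BJ)/def2-SVP to M06-2X/def2-TZVP//B3LYP-D3(BJ)/def2-SVP raises the barrier, counted from the minimum at the reactant end of the path, by 6.1 kcal/mol.

The remaining level assigns the step a barrier of 91.7 kcal/mol in electronic energy above the minimum at the reactant end of the path at ωB97M-V/def2-TZVP//B3LYP-D3(BJ)/def2-SVP in the gas phase, and to the product end a reaction energy of 31.6 kcal/mol in electronic energy between the minima at the two ends of the path at ωB97M-V/def2-TZVP//B3LYP-D3(BJ)/def2-SVP in the gas phase. Set beside the starting level, in electronic energy in the gas phase, the change from B3LYP-D3(BJ)/def2-SVP to ωB97M-V/def2-TZVP//B3LYP-D3(BJ)/def2-SVP raises the barrier, counted from the minimum at the reactant end of the path, by 5.7 kcal/mol.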